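The forecaster could see the drawn structures, the bonds that change, the level and the medium, and it could see no number of the calculation. The reaction as drawn is `Brc1ccc([C:7]([CH:10]=[C:5]=[O:6])=[O:3])cc1.C[C:9]#[CH:1]>>C[c:9]1[o:3][c:7](-c2ccc(Br)cc2)[cH:10][c:5](=[O:6])[cH:1]1`. The step drawn here, read from left to right, is a [4+2] cycloaddition of an alpha-oxoketene with an alkyne to a 4H-pyran-4-one. Partner A is `[O:6]=[C:5]=[CH:10][C:7](=[O:3])c1ccc(Br)cc1`, which bears O3, C5, O6, C7 and C10, and partner B is `[CH:1]#[C:9]C`, which bears C1 and C9.

What do the structures show? Two bonds form, O3-C9 and C5-C1. The new ring runs through O3, C7, C10, C5, C1 and C9. In partner A, C5 carries O6 and is joined to C10. C10 is joined to C7, which carries O3 and the aryl ring with its bromine. In partner B, C1 is the alkyne end with the hydrogen and C9 is the end with the methyl group.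

Which atoms should meet with more force? The forecaster reasoned that C5 would be the most electrophilic site of partner A because of the oxygen and the acyl group around it. It reasoned that C1 would be the more nucleophilic end of partner B. The forecaster argued that the methyl group would push density toward C1 and would stabilise positive charge on C9. O3 was expected to be a weak nucleophile that would close on C9 once cationic character had grown there. From this the forecaster expected a short C5-C1 contact and a long O3-C9 contact.

How hard should the climb be? The forecaster thought that the electrophilic ketene carbon would make the cycloaddition electronically easy. It reasoned that the unactivated alkyne and the entropy cost of association would count against that. The forecaster judged the barrier from the balance of these two. The forecaster judged that a transition state with one bond ahead of the other would be central overall.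

So, the contacts. The optimised saddle point has a single imaginary frequency of 416i cm-1. Between the two carbons the structure has C5-C1 at 1.98 Å at the transition state. The forecast of 2.05 Å for C5-C1 came out 0.07 Å too long, which counts as a hit. At the oxygen end it has O3-C9 at 2.35 Å. The forecast of 2.50 Å for O3-C9 came out 0.15 Å too long, which counts as a hit. Beside these stand C5-C1 at 1.47 Å at the product end of the path and O3-C9 at 1.36 Å.

Now the height of the climb. Barriers are counted from the separated molecules; unless something else is named they are given in free energy (harmonic, 1 atm), in the gas phase, at ωB97X-D/def2-SVP//B3LYP-D3(BJ)/def2-SVP. Which orbital pair lies closest in energy? The gap from the HOMO of partner A to the LUMO of partner B at B3LYP-D3(BJ)/def2-SVP, 8.3 eV, is larger than the gap from the HOMO of partner B to the LUMO of partner A at B3LYP-D3(BJ)/def2-SVP, 5.2 eV. And what does the electronic climb consist of? The 19.4 kcal/mol of electronic energy to distort partner A, the 8.9 kcal/mol of electronic energy to distort partner B and the electronic interaction energy of -16.3 kcal/mol between them add up to the barrier of 12.0 kcal/mol in electronic energy above the separated molecules at B3LYP-D3(BJ)/def2-SVP in the gas phase. For the free-energy barrier, the barrier in free energy (harmonic, 1 atm) above the separated molecules in the gas phase, always with the saddle point and the minima on both sides as optimised at B3LYP-D3(BJ)/def2-SVP, comes to 24.4 kcal/mol at B3LYP-D3(BJ)/def2-SVP, 27.8 kcal/mol at B3LYP-D3(BJ)/def2-TZVP, 32.8 kcal/mol at M06-2X/def2-TZVP, 32.7 kcal/mol at ωB97X-D/def2-TZVP and 29.7 kcal/mol at ωB97X-D/def2-SVP. The blind forecast of 28.0 kcal/mol for the barrier in free energy (harmonic, 1 atm) above the separated molecules at ωB97X-D/def2-SVP//B3LYP-D3(BJ)/def2-SVP in the gas phase came out 1.7 kcal/mol too low, which counts as a hit. Across the whole step the calculation gives a -46.7 kcal/mol reaction energy in free energy (harmonic, 1 atm) between the separate, relaxed molecules of the two sides at ωB97X-D/def2-SVP//B3LYP-D3(BJ)/def2-SVP in the gas phase.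

Last, the look of the transition state. Bond orders are Wiberg bond orders in the IAO basis and charges are IAO charges, at B3LYP-D3(BJ)/def2-SVP. The saddle point shows C5-C1 with a bond order of 0.40 at the transition state and O3-C9 with a bond order of 0.11. C5-C1 has made 37% of its change in bond order, and O3-C9 has made 11% of its change in bond order. The two forming bonds have made 24% of their change in bond order on average. The blind forecast that the transition state would be central does not hold: the saddle point is early. For steps of this kind the more reliable ωB97M-V/def2-TZVP puts the reaction energy about 8 kcal/mol higher than ωB97X-D/def2-SVP does, which would make it about -39 kcal/mol in free energy for this step.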